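Which bonds form and which break? Here is the whole step. `[Rh+2:2]<-1<-2<-3<-4(<-[cH]5[cH]4[cH-]3[cH]1[cH]25)([O:1]C(=[O:3])C(C)(C)C)<-[n:5]1c([NH:7]c2nsc3c2cccc3)c2c(nc1-c1[cH:4]n[nH]c1)C(C)(OC2)C>>[Rh+2:2]<-1<-2<-3<-45(<-[O:1]=C(C(C)(C)C)[OH:3])(<-[n:5]6c([NH:7]c7c8ccccc8sn7)c7c(nc6-c6c[nH]n[c:4]65)C(C)(C)OC7)<-[cH]5[cH-]1[cH]2[cH]3[cH]54` As drawn, Rh2-C4 and H4-O3 form, and C4-H4 breaks. The neural network potential OrbMol v2 produced both geometries and energies. What kind of step is this? The step is a metalation of an aromatic carbon by rhodium, with the proton passed to a bound carboxylate. And what sits on the metal? At the start Rh2 bears cyclopentadienyl and pivalate. Another hold comes from N5, a nitrogen of the six-membered ring with two nitrogens. On one carbon beside N5 hangs the pyrazole ring that carries C4 and H4; on the other sits the amine with H7, which also bears a benzisothiazole.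

Now, what does the drawing leave open? Is C4 still far from the metal when the step begins? At the start C4 touches Rh2, though no bond is drawn. Does the earlier opening of the pivalate count toward the climb? Opening the carboxylate chelate comes before this step and is not in the barrier.

Let us follow the atoms through the three points. Start with the bonds that change. Rh2-C4 is 2.53 Å before the step, 2.19 Å in the transition structure and 2.00 Å after the step. C4-H4 is 1.09 Å before the step and 1.26 Å at the transition state. H4-O3 moves from 1.42 Å at the transition state to 0.98 Å after the step. Does the hydrogen travel in line between carbon and oxygen? The angle C4-H4-O3 is 165° in the transition state. How do the angles at the metal look? The angle O1-Rh2-C4 is 101° in the transition state, and at the saddle point the angle N5-Rh2-C4 is 78°, after the step 78°. Does the metal keep its other holds? At the transition state Rh2-N5 measures 2.11 Å; it is 2.10 Å before the step and 2.11 Å after the step. Rh2-O1 measures 2.08 Å at the saddle, against 2.04 Å before the step and 2.12 Å after the step. And does H7 stay by O1 throughout? The contact H7···O1 measures 2.0 Å at the saddle point, against 2.0 Å before the step and 2.4 Å after the step.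

Now for the energies, and first their footing. OrbMol v2 imitates ωB97M-V/def2-TZVPD, and a small network taught at this level on similar steps corrected its electronic energies. The complex is a singly charged cation, treated without a counterion. Zero-point energy is not part of the electronic energies, and a hydrogen moves in this step. Gas-phase electronic energy is meant, measured from the starting minimum. Climbing to the saddle point costs you a barrier that comes to 5.1 kcal/mol. One initial conformer underlies the barrier. The step ends 15.6 kcal/mol below its start, and a return barrier of 20.7 kcal/mol stands behind it. Only this one step of the cycle was calculated.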